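Let us read the board from the left. In `COc1ccc([C:9]#[N+:4][N-:2]C)cc1` C9 carries the methoxy-bearing aryl ring, N4 stands next to it with a formal positive charge, and N2 carries the methyl group with a formal negative charge. In `Br[C:3]#[CH:7]` the bromine sits on C3 and the hydrogen on C7. On the right we draw `COc1ccc(-[c:9]2[n:4][n:2](C)[cH:7][c:3]2Br)cc1`, where C3 keeps its bromine and stands bonded to C9, and C7 keeps its hydrogen and stands bonded to N2. Two bonds form, C9-C3 and N2-C7.

As drawn, from left to right, this step is a 1,3-dipolar cycloaddition of a nitrile imine to an alkyne.

Now we can follow a forecaster who had only these structures. The forecaster judged this orientation to be the less favored of the two. It reasoned that the methoxy group should make the dipole a bit more nucleophilic and help modestly. It expected the linear dipole and the linear alkyne both to have to bend on the way up. It also thought an alkyne a poorer dipolarophile than a strained or activated alkene. For the overall energy, it reasoned that the two pi bonds of the triple bond and the pi system of the dipole would give way to two new sigma bonds and an aromatic ring. It argued that aromatic character would be gained rather than lost. It assumed that the bromine and aryl groups would not change this much. It expected a reaction running downhill.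

For what follows, barriers are counted from the complex of the two partners; unless something else is named they are given in electronic energy, in the gas phase, at ωB97M-V/def2-TZVP//B3LYP-D3(BJ)/def2-SVP. For the step as drawn, the calculation gives an 11.8 kcal/mol barrier in electronic energy above the complex of the two partners at ωB97M-V/def2-TZVP//B3LYP-D3(BJ)/def2-SVP in the gas phase. The blind forecast of 14.0 kcal/mol for the barrier in electronic energy above the complex of the two partners at ωB97M-V/def2-TZVP//B3LYP-D3(BJ)/def2-SVP in the gas phase lies 2.2 kcal/mol over the calculated value.

Let us walk through the kinds of energy, one at a time. With zero-point energy included, we write an 11.6 kcal/mol barrier in electronic energy with zero-point energy above the complex of the two partners at ωB97M-V/def2-TZVP//B3LYP-D3(BJ)/def2-SVP in the gas phase. The enthalpy of activation is the heat content of the saddle point minus that of the complex it starts from. On the board that is a 10.8 kcal/mol barrier in enthalpy above the complex of the two partners at ωB97M-V/def2-TZVP//B3LYP-D3(BJ)/def2-SVP in the gas phase. Going from electronic energy to enthalpy at B3LYP-D3(BJ)/def2-SVP in the gas phase moves the barrier, counted from the complex of the two partners, by 1.0 kcal/mol, which counts as about the same. Turning to free energy, we write a 14.4 kcal/mol barrier in free energy (harmonic, 1 atm) above the complex of the two partners at ωB97M-V/def2-TZVP//B3LYP-D3(BJ)/def2-SVP in the gas phase. Giving the low modes their own treatment, we have a 13.1 kcal/mol barrier in free energy (low modes after Grimme, 1 atm) above the complex of the two partners at ωB97M-V/def2-TZVP//B3LYP-D3(BJ)/def2-SVP in the gas phase. Next comes the standard state, and we note a 14.4 kcal/mol barrier in free energy (harmonic, 1 M) above the complex of the two partners at ωB97M-V/def2-TZVP//B3LYP-D3(BJ)/def2-SVP in the gas phase. With the low modes treated once again, we reach a 13.1 kcal/mol barrier in free energy (low modes after Grimme, 1 M) above the complex of the two partners at ωB97M-V/def2-TZVP//B3LYP-D3(BJ)/def2-SVP in the gas phase.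

Where does the step lead? The path ends with a -107.6 kcal/mol reaction energy in electronic energy between the minima at the two ends of the path at B3LYP-D3(BJ)/def2-SVP in the gas phase. We also note a -111.7 kcal/mol reaction energy in electronic energy between the minima at the two ends of the path at ωB97M-V/def2-TZVP//B3LYP-D3(BJ)/def2-SVP in the gas phase. The blind forecast of -78.0 kcal/mol for the reaction energy in electronic energy between the minima at the two ends of the path at ωB97M-V/def2-TZVP//B3LYP-D3(BJ)/def2-SVP in the gas phase lies 33.7 kcal/mol over the calculated value.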